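Start with the groups around the reacting atoms in `CN1[CH2:7][C:8](c2cccc([N+](=O)[O-])c2)=[C:9](C)[CH2:5]1>>Cn1[cH:7][c:8](-c2cccc([N+](=O)[O-])c2)[c:9](C)[cH:5]1.[H][H]`. The ring nitrogen carries a methyl group and stands between C7 and C5, the two ring methylene carbons. C7 is bonded to C8, which carries a phenyl ring with a nitro group in the meta position. C5 is bonded to C9, which carries a methyl group. As drawn, from left to right, this step is a loss of dihydrogen from a five-membered ring (a 1,4-elimination across the ring).

The reactant, `CN1[CH2:7][C:8](c2cccc([N+](=O)[O-])c2)=[C:9](C)[CH2:5]1`, is a five-membered ring of one nitrogen and four carbons, with its one ring double bond between C8 and C9. C7 and C5 each hold two hydrogens, and one from each takes part: H7 on C7 and H5 on C5. C8 and C9 keep their substituents, and the methyl group stays on the ring nitrogen. The phenyl ring and its nitro group hold none of the bonds that change. H7-C7 breaks, C5-H5 breaks, and the new bond H7-H5 forms, which gives dihydrogen, `[H][H]`. In the same step the bonds of the ring are rewritten: C7-C8 rises to a double bond, C9-C5 rises to a double bond, and C8-C9 drops to a single bond. The ring product, `Cn1[cH:7][c:8](-c2cccc([N+](=O)[O-])c2)[c:9](C)[cH:5]1`, is a pyrrole: its two ring double bonds are new, and C7 and C5 now bear one hydrogen each.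

Counted from the reactant at its lowest located minimum: electronic energies, gas phase, geometries from B3LYP-D3(BJ)/def2-SVP throughout. This step's barrier is 47.1 kcal/mol at B3LYP/def2-SVP and 45.5 kcal/mol at B3LYP-D3(BJ)/def2-SVP: it moves by -1.6 kcal/mol. Of its class 149 steps are computed alike: for them that move has a median of -1.5 kcal/mol, and eight of ten lie between -2.1 kcal/mol and -0.9 kcal/mol: this step lies inside that span. For a next step of this class computed alike: add the class's median to the barrier at B3LYP/def2-SVP and allow for 0.6 kcal/mol: so near the sum came to the barrier at B3LYP-D3(BJ)/def2-SVP in eight of ten or more of these steps. This step's own sum, 45.6 kcal/mol, misses its barrier at B3LYP-D3(BJ)/def2-SVP by 0.1 kcal/mol: within the allowance.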